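Student: How do I work out what happens when these two molecules trade two hydrogens, and how high the barrier is?

Let us put it as a proper problem. Take the reaction `N[C:1](O)=[CH2:6].C[CH2:8][CH2:3]N>>C/[CH:8]=[CH:3]/N.N[CH:1](O)[CH3:6]`. Unless something else is named, an energy here is an electronic energy at B3LYP-D3/TZVP in the gas phase, and a barrier is counted from the separate reactants, each as the data set optimised it on its own. The energies are the RGD1 data set's own, at B3LYP-D3/TZVP; the set assigned the saddle point to this reaction with a trained classifier and reports no path followed from it at a DFT level; bond orders and charges are ours, at B3LYP-D3(BJ)/def2-SVP on the data set's geometries. What is the barrier, and which of the two new bonds to hydrogen, C6-H3 or C1-H8, is further along at the transition state?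

Begin with the drawn structures. The reactant `[CH2:6]=[C:1](N)O` holds a double bond between C1 and C6; C1 bears an amino group and a hydroxyl group, and C6 is a methylene end. The reactant `C[CH2:8][CH2:3]N` is a saturated chain in which C3 bears the amino group and H3, while its neighbour C8 bears H8 and a methyl group. In the products, `[CH3:6][CH:1](N)O` has the former H8 on C1 and the former H3 on C6, and `C/[CH:8]=[CH:3]/N` has a double bond between C3 and C8. So two hydrogens change hands. C1-H8 forms and C6-H3 forms. H8-C8 breaks and H3-C3 breaks. C3-C8 rises to a double bond, and C1-C6 drops to a single bond.

What kind of transition state carries this? Count the reacting atoms: C1, C6, H3, C3, C8 and H8 close a ring of six atoms, with each hydrogen held between two carbons.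

Where does each hydrogen sit between its two carbons? The calculation gives C1-H8 at 1.50 Å and C6-H3 at 1.29 Å and H8-C8 at 1.26 Å and H3-C3 at 1.50 Å at the transition state.

How much bonding goes with these distances? A word on the measures: the bond orders are of Wiberg's kind, in the IAO basis and the charges are IAO charges, at B3LYP-D3(BJ)/def2-SVP on the data set's geometries. For the two new bonds, the bond order of C1-H8 at the transition state, 0.33, is smaller than that of C6-H3, 0.58. For the two old bonds, the bond order of H8-C8 at the transition state, 0.59, is larger than that of H3-C3, 0.37.

How far has each new bond come, as a share of its own change between reactant and product? By the calculation, C6-H3 stands at 60% of its change in bond order at the transition state, and C1-H8 stands at 36% of its change in bond order. This answers the second part of the problem: C6-H3 is further along than C1-H8 at the transition state.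

How evenly do the four bonds share the change? The calculation gives a synchronicity of 0.84 at the transition state, and the four forming and breaking bonds have made 49% of their change in bond order on average at the transition state.

Now, how high is the saddle point? The calculation gives a 54.7 kcal/mol barrier in electronic energy at B3LYP-D3/TZVP in the gas phase (above the separate reactants, each as the data set optimised it on its own).

How do the two sides compare in energy? The calculation gives a reaction energy of -1.9 kcal/mol in electronic energy at B3LYP-D3/TZVP in the gas phase (between the molecules of the two sides, each as the data set optimised it on its own).

And the way back? The calculation gives a reverse barrier in electronic energy at B3LYP-D3/TZVP in the gas phase (above the separate products, each as the data set optimised it on its own) that comes to 56.7 kcal/mol.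

In short: a barrier of 54.7 kcal/mol in electronic energy at B3LYP-D3/TZVP in the gas phase (above the separate reactants, each as the data set optimised it on its own); C6-H3 further along than C1-H8 at the transition state.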